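Look at the drawing, `FC/[C:3](=[O+:6]/[O-:7])[CH2:5]F>>FC/[C:3]([O:6][OH:7])=[CH:5]/F`, and start with what sits on the reacting atoms. C3 carries two fluoromethyl groups, and the carbon of one of them is C5, which holds H5. C3 is also double-bonded to O6, which carries a formal plus charge, and O6 is bonded to O7, which carries a formal minus charge.

As drawn, from left to right, this step is a 1,4-shift of a hydrogen from the syn alkyl group of a carbonyl oxide to its end oxygen. The H5-C5 bond breaks, the H5-O7 bond forms, the C5-C3 bond rises to a double bond and the C3-O6 bond drops to a single bond.

The forecaster reasoned that the fluorine on C5 should help a hydrogen leaving as a proton, and that it should also strengthen the carbon-hydrogen bond (a mistake, since a single fluorine on the same carbon slightly weakens that bond) and draw electrons away from the forming double bond. The forecaster concluded that these effects would largely cancel and that the barrier should come close to that of a plain alkyl group in the same position. The forecaster expected the spectator fluoromethyl group on C3 to unsettle the charge-separated reactant a little, which would nudge the barrier down and make the reaction energy more negative. The forecaster reasoned that a fluorine on an alkene carbon would steady the product. Trading the carbonyl oxide for a plain alkene and a peroxide should release energy, and the product should lie below the reactant.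

How high is the step? For this question, barriers are counted from the reactant at its lowest located minimum; unless something else is named they are given in electronic energy, in the gas phase, at ωB97M-V/def2-TZVP//B3LYP-D3(BJ)/def2-SVP. The calculation gives a 27.7 kcal/mol barrier in electronic energy above the reactant at its lowest located minimum at ωB97M-V/def2-TZVP//B3LYP-D3(BJ)/def2-SVP in the gas phase. The blind forecast of 18.0 kcal/mol for the barrier in electronic energy above the reactant at its lowest located minimum at ωB97M-V/def2-TZVP//B3LYP-D3(BJ)/def2-SVP in the gas phase came out 9.7 kcal/mol too low.

The same saddle point can be quoted in other kinds of energy. With zero-point energy included, the step shows a 25.0 kcal/mol barrier in electronic energy with zero-point energy above the reactant at its lowest located minimum at ωB97M-V/def2-TZVP//B3LYP-D3(BJ)/def2-SVP in the gas phase. Enthalpy comes next, with a 24.7 kcal/mol barrier in enthalpy above the reactant at its lowest located minimum at ωB97M-V/def2-TZVP//B3LYP-D3(BJ)/def2-SVP in the gas phase. For free energy, the calculation arrives at a 25.4 kcal/mol barrier in free energy (harmonic, 1 atm) above the reactant at its lowest located minimum at ωB97M-V/def2-TZVP//B3LYP-D3(BJ)/def2-SVP in the gas phase. The treatment of low modes after Grimme places each vibration's entropy between that of a harmonic oscillator and that of a free rotor, the softer the vibration the closer to the rotor, while zero-point energy and enthalpy stay harmonic. That treatment yields a 25.4 kcal/mol barrier in free energy (low modes after Grimme, 1 atm) above the reactant at its lowest located minimum at ωB97M-V/def2-TZVP//B3LYP-D3(BJ)/def2-SVP in the gas phase. On the other standard state, the harmonic treatment has a 25.4 kcal/mol barrier in free energy (harmonic, 1 M) above the reactant at its lowest located minimum at ωB97M-V/def2-TZVP//B3LYP-D3(BJ)/def2-SVP in the gas phase, and the Grimme treatment has a 25.4 kcal/mol barrier in free energy (low modes after Grimme, 1 M) above the reactant at its lowest located minimum at ωB97M-V/def2-TZVP//B3LYP-D3(BJ)/def2-SVP in the gas phase.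

Now the level of theory, with the structures left as they are: on the geometries optimised at B3LYP-D3(BJ)/def2-SVP, the saddle point's and those of the minima on both sides, the barrier in electronic energy above the reactant at its lowest located minimum in the gas phase comes to 27.9 kcal/mol at B3LYP-D3(BJ)/def2-SVP, 30.4 kcal/mol at B3LYP/6-31G(d), 30.1 kcal/mol at M06-2X/6-31G(d), 29.0 kcal/mol at M06-2X/def2-TZVP and 27.7 kcal/mol at ωB97M-V/def2-TZVP. Each of these can be set against the level of the geometry itself. Going from B3LYP-D3(BJ)/def2-SVP to B3LYP/6-31G(d)//B3LYP-D3(BJ)/def2-SVP, in electronic energy in the gas phase, raises the barrier, counted from the reactant at its lowest located minimum, by 2.5 kcal/mol. Going from B3LYP-D3(BJ)/def2-SVP to M06-2X/6-31G(d)//B3LYP-D3(BJ)/def2-SVP, in electronic energy in the gas phase, raises the barrier, counted from the reactant at its lowest located minimum, by 2.2 kcal/mol. Going from B3LYP-D3(BJ)/def2-SVP to M06-2X/def2-TZVP//B3LYP-D3(BJ)/def2-SVP, in electronic energy in the gas phase, raises the barrier, counted from the reactant at its lowest located minimum, by 1.1 kcal/mol.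

Last comes where the step leads. The path has a reaction energy in electronic energy between the minima at the two ends of the path at B3LYP-D3(BJ)/def2-SVP in the gas phase that comes to -23.7 kcal/mol. It also has a reaction energy in electronic energy between the minima at the two ends of the path at ωB97M-V/def2-TZVP//B3LYP-D3(BJ)/def2-SVP in the gas phase that comes to -26.3 kcal/mol. The step shows a reaction energy in electronic energy between the separate, relaxed molecules of the two sides at ωB97M-V/def2-TZVP//B3LYP-D3(BJ)/def2-SVP in the gas phase that comes to -19.7 kcal/mol. The blind forecast of -17.0 kcal/mol for the reaction energy in electronic energy between the separate, relaxed molecules of the two sides at ωB97M-V/def2-TZVP//B3LYP-D3(BJ)/def2-SVP in the gas phase came out 2.7 kcal/mol too high.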